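The question is what barrier the step `C[Si](C)(C)Oc1ccc(-[c:2]2[n:6][n:8][n:7](C)[n:3]2)o1>>C[Si](C)(C)Oc1ccc([C:2]#[N+:3][N-:7]C)o1.[N:8]#[N:6]` has and how that number depends on the way it is counted.

The ring of the reactant has five atoms, C2, N6, N8, N7 and N3, and four of them are nitrogen. C2 carries a furan ring, and the other carbon beside the furan's ring oxygen bears the trimethylsilyloxy group. N7 carries a methyl group and stands between N3 and N8. The bonds C2-N6 and N7-N8 break, so N6 and N8 leave as dinitrogen. C2, N3 and N7 stay with the furan ring, and the drawing of the product joins C2 and N3 by a triple bond and puts a negative charge on N7. The step drawn here, read from left to right, is a loss of dinitrogen from a 2,5-disubstituted tetrazole to a nitrile imine.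

From the structures one would expect the loss of the ring to cost real energy. The forecaster reasoned that the nitrile imine should be far less stable than a normal nitrile. The forecaster reasoned that free dinitrogen would recover much of the cost but not all of it. The forecaster therefore expected an uphill reaction. The forecaster pictured both breaking bonds well stretched and the new dipole only partly formed at the saddle point. The forecaster argued that the furan ring and its silyl ether oxygen should donate electrons toward C2 and N3. The forecaster reasoned that this donation should ease both the saddle point and the product. The forecaster expected the barrier to be trimmed accordingly from a characteristic value for such fragmentations.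

Counting begins with a convention: energies are given in electronic energy at ωB97M-V/def2-TZVP//B3LYP-D3(BJ)/def2-SVP in the gas phase, unless something else is named, and a barrier is counted from the reactant at its lowest located minimum. For this loss of dinitrogen the calculation arrives at a barrier in electronic energy above the reactant at its lowest located minimum at ωB97M-V/def2-TZVP//B3LYP-D3(BJ)/def2-SVP in the gas phase that comes to 50.2 kcal/mol. The blind forecast of 38.0 kcal/mol for the barrier in electronic energy above the reactant at its lowest located minimum at ωB97M-V/def2-TZVP//B3LYP-D3(BJ)/def2-SVP in the gas phase was 12.2 kcal/mol too low.

The count has another possible start. The minimum at the reactant end of the path is a starting point of its own. Taken from this point, the step has a barrier in electronic energy above the minimum at the reactant end of the path at ωB97M-V/def2-TZVP//B3LYP-D3(BJ)/def2-SVP in the gas phase that comes to 50.1 kcal/mol.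

Next comes the level of theory, with the geometries kept. On the geometries optimised at B3LYP-D3(BJ)/def2-SVP, the saddle point's and those of the minima on both sides, the barrier in electronic energy above the reactant at its lowest located minimum in the gas phase comes to 42.9 kcal/mol at B3LYP-D3(BJ)/def2-SVP, 40.8 kcal/mol at B3LYP-D3(BJ)/6-31G(d), 39.1 kcal/mol at B3LYP-D3(BJ)/def2-TZVP, 51.5 kcal/mol at PBE0-D3(BJ)/def2-SVP and 50.2 kcal/mol at ωB97M-V/def2-TZVP. The first comparison concerns a change of basis set, and set against B3LYP-D3(BJ)/def2-SVP, B3LYP-D3(BJ)/6-31G(d)//B3LYP-D3(BJ)/def2-SVP lowers the barrier, counted from the reactant at its lowest located minimum, by 2.1 kcal/mol, both in electronic energy in the gas phase. A second change of basis set comes next, where set against B3LYP-D3(BJ)/def2-SVP, B3LYP-D3(BJ)/def2-TZVP//B3LYP-D3(BJ)/def2-SVP lowers the barrier, counted from the reactant at its lowest located minimum, by 3.8 kcal/mol, both in electronic energy in the gas phase. A change of functional comes third, and set against B3LYP-D3(BJ)/def2-SVP, PBE0-D3(BJ)/def2-SVP//B3LYP-D3(BJ)/def2-SVP raises the barrier, counted from the reactant at its lowest located minimum, by 8.6 kcal/mol, both in electronic energy in the gas phase.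

Continuum models of two solvents come last. One solvent has two models, and going from the gas phase to a conductor-like polarizable continuum model of toluene at B3LYP-D3(BJ)/def2-SVP, in electronic energy, raises the barrier, counted from the reactant at its lowest located minimum, by 1.8 kcal/mol. Its second model gives the next case: going from the gas phase to the SMD (solvation model based on density) continuum model of toluene at B3LYP-D3(BJ)/def2-SVP, in electronic energy, raises the barrier, counted from the reactant at its lowest located minimum, by 2.5 kcal/mol. The other solvent also has two models, and going from the gas phase to a conductor-like polarizable continuum model of acetonitrile at B3LYP-D3(BJ)/def2-SVP, in electronic energy, raises the barrier, counted from the reactant at its lowest located minimum, by 3.2 kcal/mol. With its second model, going from the gas phase to the SMD (solvation model based on density) continuum model of acetonitrile at B3LYP-D3(BJ)/def2-SVP, in electronic energy, raises the barrier, counted from the reactant at its lowest located minimum, by 4.1 kcal/mol.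

The last question is where the step leads. The path ends with a 20.6 kcal/mol reaction energy in electronic energy between the minima at the two ends of the path at B3LYP-D3(BJ)/def2-SVP in the gas phase. The same two minima carry a 22.5 kcal/mol reaction energy in electronic energy between the minima at the two ends of the path at ωB97M-V/def2-TZVP//B3LYP-D3(BJ)/def2-SVP in the gas phase. The step also has a 24.0 kcal/mol reaction energy in electronic energy between the separate, relaxed molecules of the two sides at ωB97M-V/def2-TZVP//B3LYP-D3(BJ)/def2-SVP in the gas phase. The blind forecast of 18.0 kcal/mol for the reaction energy in electronic energy between the separate, relaxed molecules of the two sides at ωB97M-V/def2-TZVP//B3LYP-D3(BJ)/def2-SVP in the gas phase was 6.0 kcal/mol too low.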